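What does this step do at sulfur and silicon, and how high is its barrier?

Let us begin with what sits on those two atoms, and for that we need the drawing in front of us: `CC(C)(C)c1ccc([S@H+:7][SiH2-:1])cc1>>CC(C)(C)c1ccc([S:7][SiH3:1])cc1`. The step drawn here, read from left to right, is a shift of a hydrogen from sulfur to silicon in the Lewis adduct of a silylene with a single thiol molecule, the second half of the insertion into the S-H bond, computed in the gas phase. Take the reactant one reacting atom at a time. Sulfur, S7, carries a formal positive charge and has three partners: the benzene ring, the hydrogen H7 and the silicon Si1. Silicon, Si1, carries a formal negative charge, and besides S7 it bears two hydrogens that have no label in the drawing. The benzene ring holds a tert-butyl group on the carbon para to the one that bears S7. The change concerns H7: the S7-H7 bond breaks and the Si1-H7 bond forms. In the product, `CC(C)(C)c1ccc([S:7][SiH3:1])cc1`, the new Si1-H7 bond gives silicon three hydrogens, both formal charges are gone, and S7 has two partners, the ring and Si1.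

The geometries come from B3LYP-D3(BJ)/def2-SVP; the barriers, electronic energies in the gas phase, count from the reactant at its lowest located minimum. At B3LYP/def2-SVP this step's barrier is 12.1 kcal/mol, at B3LYP-D3(BJ)/def2-SVP 12.4 kcal/mol: a move by +0.3 kcal/mol. Computed alike, 141 steps of its class show a median move of +0.7 kcal/mol; between -0.7 kcal/mol and +2.0 kcal/mol fall eight of ten moves: this step lies inside that span. The median move of the class, +0.7 kcal/mol, falls short of the allowance in size, so the allowance weighs more; for a next step computed alike, put the B3LYP-D3(BJ)/def2-SVP barrier at the B3LYP/def2-SVP barrier plus the class's median, allowance 1.4 kcal/mol: in eight of ten cases or more a counted step stayed within the allowance. This step itself: 12.1 kcal/mol at B3LYP/def2-SVP against 12.4 kcal/mol at B3LYP-D3(BJ)/def2-SVP, 0.3 kcal/mol apart; with the median added 12.8 kcal/mol, 0.4 kcal/mol apart: within the allowance; for this one step adding the median widens the miss. This step is one of the 141 steps counted.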